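Start with the two partners as drawn. The azide `[N-:3]=[N+:4]=[N:2]c1cccc([N+](=O)[O-])c1` hangs on a benzene ring through N2, with a nitro group meta to that position; N4 is the middle nitrogen and N3 the free end. The alkene `[CH:9]1=[CH:1]C1` is a three-membered ring whose C1 and C9 each carry one hydrogen and share one methylene carbon. In the product `O=[N+]([O-])c1cccc([N:2]2[N:4]=[N:3][C@H:9]3C[C@H:1]32)c1` the bonds N2-C1 and N3-C9 are new bonds, C1-C9 and N2-N4 each drop to a single bond, and a five-membered ring of three nitrogens and two carbons sits fused to the small carbocycle. At the saddle point the reacting atoms form a ring of five.

From the structures one would expect both new bonds to close in one pass over one saddle point. The forecaster reasoned that saturating the double bond inside the small ring should release a good deal of stored energy, so that the reaction should run strongly toward product. It reasoned that the same release should bring the climb beneath that of an azide adding to an ordinary alkene. The forecaster thought that the nitro group should pull electron density out of the azide and help it take up density from the alkene, but that the meta position should keep this help small.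

Now to the energies, and a convention comes with them: what follows is electronic energy at ωB97M-V/def2-TZVP on geometries from B3LYP-D3(BJ)/def2-SVP in the gas phase wherever nothing else is named, with each barrier counted from the separated molecules. For this addition the calculation finds a barrier in electronic energy above the separated molecules at ωB97M-V/def2-TZVP//B3LYP-D3(BJ)/def2-SVP in the gas phase that comes to 14.3 kcal/mol. On the height of the climb, the blind forecast of 12.0 kcal/mol for the barrier in electronic energy above the separated molecules at ωB97M-V/def2-TZVP//B3LYP-D3(BJ)/def2-SVP in the gas phase lies 2.3 kcal/mol under the calculated value. The product side comes out with a -57.6 kcal/mol reaction energy in electronic energy between the separate, relaxed molecules of the two sides at ωB97M-V/def2-TZVP//B3LYP-D3(BJ)/def2-SVP in the gas phase. The blind forecast of -46.0 kcal/mol for the reaction energy in electronic energy between the separate, relaxed molecules of the two sides at ωB97M-V/def2-TZVP//B3LYP-D3(BJ)/def2-SVP in the gas phase lies 11.6 kcal/mol over the calculated value.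

That barrier is one reading of one saddle point, and the zero can be moved. Azide and alkene settle into a complex on their way in, and taking that as the start leaves a barrier in electronic energy above the complex of the two partners at ωB97M-V/def2-TZVP//B3LYP-D3(BJ)/def2-SVP in the gas phase that comes to 18.8 kcal/mol. At the level of the geometries, counted from the complex of the two partners the barrier in electronic energy at B3LYP-D3(BJ)/def2-SVP in the gas phase is 6.2 kcal/mol higher than counted from the separated molecules. One caution: in a basis of this size each partner borrows the other's basis functions once the two are close, which lowers the complex and the transition state by a few kcal/mol against the separated molecules (basis-set superposition).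

The method can be swapped as well while the structures stay frozen: keeping the structures of the saddle point and of the minima on both sides as B3LYP-D3(BJ)/def2-SVP gave them, the barrier in electronic energy above the separated molecules in the gas phase is 8.7 kcal/mol at B3LYP-D3(BJ)/def2-SVP, 12.8 kcal/mol at B3LYP/6-31G(d), 7.4 kcal/mol at B3LYP-D3(BJ)/6-31G(d), 12.7 kcal/mol at ωB97X-D/def2-SVP and 14.3 kcal/mol at ωB97M-V/def2-TZVP. Set against the geometry's own method, in electronic energy in the gas phase, the change from B3LYP-D3(BJ)/def2-SVP to B3LYP/6-31G(d)//B3LYP-D3(BJ)/def2-SVP raises the barrier, counted from the separated molecules, by 4.1 kcal/mol. With the same functional plus its correction term, in electronic energy in the gas phase, the change from B3LYP-D3(BJ)/def2-SVP to B3LYP-D3(BJ)/6-31G(d)//B3LYP-D3(BJ)/def2-SVP lowers the barrier, counted from the separated molecules, by 1.3 kcal/mol. For the range-separated functional, in electronic energy in the gas phase, the change from B3LYP-D3(BJ)/def2-SVP to ωB97X-D/def2-SVP//B3LYP-D3(BJ)/def2-SVP raises the barrier, counted from the separated molecules, by 4.0 kcal/mol.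

Last comes the medium, which a synthetic chemist will ask about at once. For the polar choice, going from the gas phase to the SMD (solvation model based on density) continuum model of acetonitrile at B3LYP-D3(BJ)/def2-SVP, in electronic energy, moves the barrier, counted from the separated molecules, by 0.0 kcal/mol, which counts as about the same, and going from the gas phase to a conductor-like polarizable continuum model of acetonitrile at B3LYP-D3(BJ)/def2-SVP, in electronic energy, moves the barrier, counted from the separated molecules, by 0.9 kcal/mol, which counts as about the same. For the hydrocarbon choice, going from the gas phase to the SMD (solvation model based on density) continuum model of toluene at B3LYP-D3(BJ)/def2-SVP, in electronic energy, moves the barrier, counted from the separated molecules, by 0.2 kcal/mol, which counts as about the same, and going from the gas phase to a conductor-like polarizable continuum model of toluene at B3LYP-D3(BJ)/def2-SVP, in electronic energy, moves the barrier, counted from the separated molecules, by 0.6 kcal/mol, which counts as about the same.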